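`CC[C:10](=[C:5]=[O:9])[C:4](C)=[O:3].[CH:8]#[CH:1]>>CC[c:10]1[c:5](=[O:9])[cH:1][cH:8][o:3][c:4]1C`

`C[C:4](=[O:3])[C:10](C(F)(F)F)=[C:5]=[O:9].[CH:8]#[CH:1]>>C[c:4]1[o:3][cH:8][cH:1][c:5](=[O:9])[c:10]1C(F)(F)F`

The two reactions shown share their class: either one, taken from left to right as drawn, is a [4+2] cycloaddition of an alpha-oxoketene with an alkyne to a 4H-pyran-4-one.

The ethyl member and the trifluoromethyl member differ in one group, the substituent on C10: an ethyl group in the one, a trifluoromethyl group in the other. The left-hand side of each reaction holds two molecules, an alpha-oxoketene and ethyne. In the alpha-oxoketene, C4 bears a methyl group and a double bond to O3, and a single bond joins it to C10; C10 is doubly bonded to C5, which is doubly bonded to O9. In ethyne, a triple bond joins C1 and C8. The right-hand side holds one molecule with a six-membered ring. Its ring atoms run in the sequence O3, C8, C1, C5, C10, C4. Two bonds are new on this side: O3-C8 and C5-C1. No bond breaks as drawn. O3-C4 and C10-C5 each drop to a single bond, C8-C1 is a double bond in place of a triple bond, and C4-C10 rises to a double bond. On both sides the changed group sits directly on C10, an atom whose bonds change, and C10 is the direct neighbour of C5, which carries the new bond to C1.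

The same structures, those optimised in the gas phase, are used in both media; both reaction energies are defined alike: the difference between the separate, relaxed molecules of the two sides, with the left-hand side subtracted; what is compared throughout is the electronic reaction energy at B3LYP-D3(BJ)/def2-SVP; a difference of 1.0 kcal/mol or less is too close to call; above that, the lower reaction energy is the more negative or less positive one.

In the gas phase the reaction energy of the ethyl member is -65.9 kcal/mol and that of the trifluoromethyl member -63.4 kcal/mol; the difference comes to 2.5 kcal/mol, and the lower value belongs to the ethyl member.

The reaction energies in a conductor-like polarizable continuum model of acetonitrile are -64.6 kcal/mol (the ethyl member) and -64.5 kcal/mol (the trifluoromethyl member); the two differ by 0.1 kcal/mol: too close to call.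

The difference, the trifluoromethyl member's reaction energy less the ethyl member's, is itself a reaction energy: that of a formal exchange, the trifluoromethyl member's reaction run forwards and the ethyl member's run backwards.

Between the gas phase and the conductor-like model of acetonitrile the shifts in reaction energy are +1.3 kcal/mol for the ethyl member, -1.1 kcal/mol for the trifluoromethyl member; with its sign, the difference is +2.5 kcal/mol before and +0.1 kcal/mol after the change, 2.4 kcal/mol apart.

From 231 reactions of this class 335 pairs were formed and counted: this change of medium shifts a reaction energy by 0.9 kcal/mol and the difference within a pair by 0.4 kcal/mol, median sizes; in eight pairs out of ten the difference changes by at most 1.1 kcal/mol; ranking is possible in the gas phase for 218 pairs: in the conductor-like model of acetonitrile the ranking comes out the same in 197, opposite in 1, too close to call in 20; this pair was itself counted for the class.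

If a further pair from the class is to be judged, take the difference as it stands in the gas phase and use that value in the conductor-like model of acetonitrile: eight pairs out of ten stay within 1.1 kcal/mol; in 197 of the 218 ranked pairs the lower member stays the same; single reaction energies are shifted at least twice as much, 0.9 kcal/mol against 0.4 kcal/mol in the median; agreement between the two settings is counted; the accuracy of the continuum model is a separate matter.

Held against that rule, this pair's difference changes by 2.4 kcal/mol, outside the rule's 1.1 kcal/mol; and a ranking is possible in the gas phase (the ethyl member lower) but not in the conductor-like model of acetonitrile.

How often such an estimate holds was counted on some computed cases of the class; for further cases it may hold less often.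

B3LYP-D3(BJ)/def2-SVP puts the gas-phase reaction energies too low: on the same geometries ωB97M-V/def2-TZVP gives -59.3 kcal/mol for the ethyl member and -56.4 kcal/mol for the trifluoromethyl member.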